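`NC(C=O)[CH:5]=[O:9].[H][H]`

What barrier does dihydrogen adding across this aldehyde group have in two kinds of calculation, and what do I allow for on the next step of its kind?

Start with the groups around the reacting atoms: C5 is a formyl carbon, double-bonded to O9 and bearing one hydrogen, and the carbon next to it bears an amino group, a second formyl group and one hydrogen, as the reaction shows: `NC(C=O)[CH:5]=[O:9].[H][H]>>NC(C=O)[CH2:5][OH:9]`. The class of this step gathers steps that start from two molecules, drawn from a public data set and recomputed alike, in each of which, as here, a carbon-hydrogen bond forms, a hydrogen-oxygen bond forms, a hydrogen-hydrogen bond breaks and a carbon-oxygen double bond becomes a single bond. In the steps of one class the same bonds change and the same ones share an atom; the members have at most 9 non-hydrogen atoms.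

The organic molecule, `NC(C=O)[CH:5]=[O:9]`, is a three-carbon dialdehyde with its amino group on the middle carbon, and the other molecule, `[H][H]`, is dihydrogen, the two atoms Ha and Hb joined by a single bond. Neither molecule carries a formal charge as drawn, and O9 bears no hydrogen. Ha-Hb breaks. C5-Hb forms at the carbonyl carbon, O9-Ha forms at the oxygen, and C5-O9 drops to a single bond. At the saddle point the reacting atoms C5, O9, Ha and Hb form a ring of four atoms. The product, `NC(C=O)[CH2:5][OH:9]`, has a hydroxymethyl group in place of that formyl group: C5 now bears two hydrogens, and O9 bears Ha.

Gas phase, electronic energies, barriers from the separated molecules; the geometries come from B3LYP-D3(BJ)/def2-SVP. +0.9 kcal/mol: by so much this step's barrier moves from B3LYP-D3(BJ)/def2-SVP, 65.9 kcal/mol, to ωB97M-V/def2-TZVP, 66.8 kcal/mol. In its class, 44 steps computed alike, the same change comes to +2.1 kcal/mol in the median and to between +0.9 kcal/mol and +3.1 kcal/mol in eight of ten: this step lies at the lower edge of that span. For a next step computed alike expect the barrier at ωB97M-V/def2-TZVP within 1.2 kcal/mol of its barrier at B3LYP-D3(BJ)/def2-SVP plus the class's median: it held in eight of ten or more of these steps. With nothing added this step's barrier at B3LYP-D3(BJ)/def2-SVP lies 0.9 kcal/mol from the one at ωB97M-V/def2-TZVP; the class's median brings it to 68.0 kcal/mol, which is 1.2 kcal/mol off: within the allowance; on this step the median added makes the miss larger, not smaller. The 44 steps counted include this step.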